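In `O=[N+]([O-])c1ccc([C@@:8]2(C(F)(F)F)[CH2:3][C:5](=O)[O:6]2)cc1>>O=[C:5]=[O:6].O=[N+]([O-])c1ccc([C:8](C(F)(F)F)=[CH2:3])cc1`, C8 carries a trifluoromethyl group and a benzene ring with a nitro group para to it, C3 carries two hydrogens, and C5 carries a carbonyl oxygen.

As drawn, from left to right, this step is a loss of carbon dioxide from a beta-lactone ([2+2] cycloreversion to an alkene).

What is the molecule on the left? Its centre is a ring of four atoms. Going round that ring, C8 is bonded to C3, C3 to C5, C5 to O6, and O6 back to C8.

What stands on the right? There are two molecules. One is `O=[C:5]=[O:6]`, carbon dioxide, made up of C5, O6 and the carbonyl oxygen of the left side. The other is `[CH2:3]=[C:8](c1ccc([N+](=O)[O-])cc1)C(F)(F)F`, an alkene with C3 as its methylene end and C8 as its other end.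

Which bonds are gone? C3-C5 breaks, and C8-O6 breaks. These two lie opposite each other in the ring and share no atom.

Which bonds are new? The right side holds no bond between a pair of labelled atoms that the left side lacks. The change lies in the drawn order of bonds already there. C3-C8 rises to a double bond, the one of the alkene. O6-C5 rises to a double bond, and C5 then has double bonds to both its oxygens.

What becomes of the stereocentre? On the left, C8 has four different partners and a configuration as drawn. On the right, C8 has three partners, and the alkene has no stereocentre.

The two levels differ in how the energy is computed, not in the structures: the geometries are those of B3LYP-D3(BJ)/def2-SVP; electronic energies in the gas phase are used throughout; each reaction energy is taken between the separate, relaxed molecules of the two sides.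

At B3LYP-D3(BJ)/def2-SVP this step's reaction energy is -11.0 kcal/mol; at ωB97M-V/def2-TZVP it is -9.8 kcal/mol; that is a shift of +1.2 kcal/mol.

For this class (172 counted steps), the median shift is +1.2 kcal/mol, with eight of ten between +0.3 kcal/mol and +1.7 kcal/mol; among those counted, this step lies inside that span.

For a further step in this class, add 1.2 kcal/mol to its reaction energy at B3LYP-D3(BJ)/def2-SVP to estimate the one at ωB97M-V/def2-TZVP, usually to within 0.9 kcal/mol, as far as that span reaches from the median; that margin is on the change of level alone.

Worked on this step, -11.0 kcal/mol plus 1.2 kcal/mol makes -9.8 kcal/mol: the value at ωB97M-V/def2-TZVP, to the tenth.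

How often such an estimate holds was counted on some computed cases of the class; for further cases it may hold less often.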